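`C1[CH:3]=[CH:7][CH:6]=[CH:5]1.COC(=O)[C:1](CO)=[CH2:4]`

Two bonds have to be made, C3-C4 and C5-C1, and this is the reaction we put on the board: `C1[CH:3]=[CH:7][CH:6]=[CH:5]1.COC(=O)[C:1](CO)=[CH2:4]>>COC(=O)[C@@:1]1(CO)[C@@H:5]2C[C@@H:3]([CH:7]=[CH:6]2)[CH2:4]1`. Nothing is drawn as breaking outright. C3-C7, C6-C5 and C4-C1 each drop to a single bond, and C7-C6 rises to a double bond. C3 and C5 are the two ends of the diene in the five-membered ring, C4 is the methylene end of the alkene, and C1 carries the ester group and the hydroxymethyl group. The step drawn here, read from left to right, is a Diels-Alder reaction. The saddle point on our board is endo, with the ester carbonyl group s-cis to the reacting C4-C1 double bond, and its reacting atoms form a ring of six atoms.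

How high is the barrier of this step? And what exactly do we mean when we say "the barrier"? Is one saddle point one number, or several?

We fix the convention here: energies are given in electronic energy at ωB97M-V/def2-TZVP//B3LYP-D3(BJ)/def2-SVP in the gas phase and a barrier is counted from the separated molecules, unless something else is named. We start from the bare electronic energy, where the calculation gives a barrier that comes to 14.4 kcal/mol in electronic energy above the separated molecules at ωB97M-V/def2-TZVP//B3LYP-D3(BJ)/def2-SVP in the gas phase. With zero-point energy in the count, we reach a barrier that comes to 16.2 kcal/mol in electronic energy with zero-point energy above the separated molecules at ωB97M-V/def2-TZVP//B3LYP-D3(BJ)/def2-SVP in the gas phase. Enthalpy is the next stop, with a barrier that comes to 15.5 kcal/mol in enthalpy above the separated molecules at ωB97M-V/def2-TZVP//B3LYP-D3(BJ)/def2-SVP in the gas phase. Moving on to free energy, we write down a barrier that comes to 29.2 kcal/mol in free energy (harmonic, 1 atm) above the separated molecules at ωB97M-V/def2-TZVP//B3LYP-D3(BJ)/def2-SVP in the gas phase. With the low modes treated differently, the board carries a barrier that comes to 29.5 kcal/mol in free energy (low modes after Grimme, 1 atm) above the separated molecules at ωB97M-V/def2-TZVP//B3LYP-D3(BJ)/def2-SVP in the gas phase.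

The standard state of a free energy is the reference pressure of a gas or the reference concentration of a dissolved species at which each molecule is counted. On the other standard state, the harmonic treatment gives a barrier that comes to 27.3 kcal/mol in free energy (harmonic, 1 M) above the separated molecules at ωB97M-V/def2-TZVP//B3LYP-D3(BJ)/def2-SVP in the gas phase. The low-mode treatment brings a barrier that comes to 27.6 kcal/mol in free energy (low modes after Grimme, 1 M) above the separated molecules at ωB97M-V/def2-TZVP//B3LYP-D3(BJ)/def2-SVP in the gas phase.

Now we hold the geometries still and vary the level. Side by side, the barrier in electronic energy above the separated molecules in the gas phase, always with the saddle point and the minima on both sides as optimised at B3LYP-D3(BJ)/def2-SVP, comes to 8.9 kcal/mol at B3LYP-D3(BJ)/def2-SVP, 11.6 kcal/mol at M06-2X/6-311+G(d,p), 14.1 kcal/mol at ωB97X-D/6-311+G(d,p) and 14.4 kcal/mol at ωB97M-V/def2-TZVP. On the same geometries, from B3LYP-D3(BJ)/def2-SVP to M06-2X/6-311+G(d,p)//B3LYP-D3(BJ)/def2-SVP the barrier, counted from the separated molecules, rises by 2.7 kcal/mol; both barriers are in electronic energy in the gas phase. Likewise, from B3LYP-D3(BJ)/def2-SVP to ωB97X-D/6-311+G(d,p)//B3LYP-D3(BJ)/def2-SVP the barrier, counted from the separated molecules, rises by 5.2 kcal/mol; both barriers are in electronic energy in the gas phase.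

Last, we wrap a continuum around the molecules. We begin with one model, and the barrier, counted from the separated molecules, moves by 0.5 kcal/mol on the way from the gas phase into a conductor-like polarizable continuum model of acetonitrile, at B3LYP-D3(BJ)/def2-SVP, in electronic energy: the two values count as about the same. Swapping the model, the barrier, counted from the separated molecules, moves by 0.3 kcal/mol on the way from the gas phase into the SMD (solvation model based on density) continuum model of acetonitrile, at B3LYP-D3(BJ)/def2-SVP, in electronic energy: the two values count as about the same. Then we change the solvent, and the barrier, counted from the separated molecules, moves by 0.2 kcal/mol on the way from the gas phase into a conductor-like polarizable continuum model of toluene, at B3LYP-D3(BJ)/def2-SVP, in electronic energy: the two values count as about the same. With the other model once more, the barrier, counted from the separated molecules, moves by 1.0 kcal/mol on the way from the gas phase into the SMD (solvation model based on density) continuum model of toluene, at B3LYP-D3(BJ)/def2-SVP, in electronic energy: the two values count as about the same.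

Where does the step lead? It leads to the product `COC(=O)[C@]1(CO)C[C@@H]2C=C[C@H]1C2`. The step has a -19.1 kcal/mol reaction energy in electronic energy between the minima at the two ends of the path at B3LYP-D3(BJ)/def2-SVP in the gas phase. The path shows a -23.6 kcal/mol reaction energy in electronic energy between the minima at the two ends of the path at ωB97M-V/def2-TZVP//B3LYP-D3(BJ)/def2-SVP in the gas phase.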